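`CC[C:2]([CH2:9][O:4][CH:1]=[CH2:3])=[CH2:7]`

The ring in which the bonds change has six atoms, C3, C1, O4, C9, C2 and C7, and at the saddle point of this step it is boat-shaped. The reactant is the open-chain ether `C=COCC(=C)CC`, with the labels `CC[C:2]([CH2:9][O:4][CH:1]=[CH2:3])=[CH2:7]`. Its oxygen, O4, stands between two carbon fragments. On one side is a vinyl group: C1 is bonded to O4 and carries one hydrogen, and C3 is the methylene end of the double bond between C1 and C3. On the other side is C9, a methylene carbon bonded to O4 and to C2. C2 is an alkene carbon that bears an ethyl group and is double-bonded to C7, a second methylene end. Read along the chain, the six atoms run C3, C1, O4, C9, C2, C7, so C3 and C7 are its two ends. The ethyl group on C2 is the one carbon substituent on these six atoms; C1, C3, C7 and C9 carry hydrogen alone, and O4 carries nothing further.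

In this step, a new bond C3-C7 forms between the two methylene ends, and O4-C9 breaks. In the same step, C1-O4 rises to a double bond and C9-C2 rises to a double bond. C3-C1 drops to a single bond, and C2-C7 drops to a single bond.

The product is the aldehyde `C=C(CC)CCC=O`, with the labels `CC[C:2](=[CH2:9])[CH2:7][CH2:3][CH:1]=[O:4]`. C1 is now the aldehyde carbon with its one hydrogen, and O4 is the carbonyl oxygen. C3 and C7 are the two methylene carbons between the aldehyde carbon and C2. C2 retains the ethyl group and now carries C9 as the methylene end of its double bond. Neither drawn molecule contains a ring, and the product has no ether oxygen. 54 reactions that we have computed ourselves make up a card of this reaction's class: each, as drawn, a Claisen-type [3,3]-sigmatropic rearrangement of an allyl vinyl or allyl aryl ether, sulfide or amine, each with a path that joins its two ends; all of them are computed here along the path that passes through a boat-shaped saddle point, and start from a 5-substituted allyl vinyl ether. The level is ωB97M-V/def2-TZVP//B3LYP-D3(BJ)/def2-SVP in the gas phase, the energies are electronic, and a barrier counts from the minimum at the reactant end of the path. The card's barriers have a median of 35.9 kcal/mol; eight of ten lie between 33.5 kcal/mol and 37.6 kcal/mol. Tried on its own members, each left out in turn, the median of the others misses the calculated barrier by 1.3 kcal/mol on the mean; 83% of these estimates lie within two kcal/mol. The card's estimate for this reaction, made without it, comes to 35.8 kcal/mol. The barrier from the calculation itself is 37.4 kcal/mol. Against the card's middle eight tenths this barrier lies inside the span. The estimate is 1.6 kcal/mol too low; this miss is about as large as the card's mean error, 1.3 kcal/mol. At the saddle point, for C3-C7 the card's middle eight tenths run from 2.31 Å to 2.43 Å, the card's estimate is 2.38 Å, the calculated length 2.40 Å; for O4-C9 the card's middle eight tenths run from 1.87 Å to 1.97 Å, the card's estimate is 1.94 Å, the calculated length 1.94 Å. By how far its bonds have changed, this is a central transition state.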